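Which bonds are made and broken between the labelled atoms in `C[C:7](C)=[S+:8][O-:4].C[C:3]#[C:2]c1cccnc1>>C[C:7]1(C)[S:8][O:4][C:2](c2cccnc2)=[C:3]1C`, and what barrier does this step carry?

The step drawn here, read from left to right, is a 1,3-dipolar cycloaddition of a sulfine (a thiocarbonyl oxide) to an alkyne.

Two bonds form, C7-C3 and O4-C2, and no bond breaks outright as drawn. In the sulfine `C[C:7](C)=[S+:8][O-:4]`, C7 bears two methyl groups and is double-bonded to S8; S8 carries the formal positive charge and O4, bonded to S8, the formal negative one. In the alkyne `C[C:3]#[C:2]c1cccnc1`, C3 bears a methyl group and C2 a pyridine ring, joined through a ring carbon that is separated from the ring nitrogen by one further carbon. C7-S8 drops to a single bond, and the triple bond C3-C2 drops to a double bond. The product `C[C:3]1=[C:2](c2cccnc2)[O:4][S:8][C:7]1(C)C` holds a new five-membered ring of C7, S8, O4, C2 and C3, with no formal charges left. C7 now bears its two methyl groups, S8 and C3; C2 bears O4 and the pyridine ring, and C3 its methyl group.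

Counted from the complex of the two partners: electronic energies, gas phase, geometries from B3LYP-D3(BJ)/def2-SVP throughout. +5.5 kcal/mol: by so much this step's barrier moves from B3LYP-D3(BJ)/def2-SVP, 25.1 kcal/mol, to B3LYP-D3(BJ)/def2-TZVP, 30.6 kcal/mol. Eight of ten of the 50 steps of its class computed alike show a move between +3.8 kcal/mol and +5.7 kcal/mol, with a median of +4.8 kcal/mol: this step lies inside that span. To estimate the barrier at B3LYP-D3(BJ)/def2-TZVP of a next step computed alike, take its barrier at B3LYP-D3(BJ)/def2-SVP, add the median of the class and keep 1.0 kcal/mol as allowance; eight of ten or more of the counted steps lay inside. With nothing added this step's barriers at B3LYP-D3(BJ)/def2-SVP and at B3LYP-D3(BJ)/def2-TZVP lie 5.5 kcal/mol apart; adding the median gives 29.9 kcal/mol and leaves 0.7 kcal/mol: within the allowance. This step belongs to the 50 steps counted.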